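A: The forecaster had the two drawn structures, the list of bonds that change, the boat shape, the level and the medium. It had no energy, no length, no bond order. The reactant is `C=CCOc1ccccc1C#N`, the product `C=CC[C@]1(C#N)C=CC=CC1=O`.

B: Read the drawing for me, labels included.

A: Here it is with labels: `N#C[c:10]1[c:2]([O:9][CH2:7][CH:8]=[CH2:6])cc[cH:1][cH:11]1>>N#C[C@:10]1([CH2:6][CH:8]=[CH2:7])[C:2](=[O:9])C=C[CH:1]=[CH:11]1`. O9 is the ether oxygen on ring carbon C2. The neighbouring ring carbon C10 carries the cyano group. The allyl chain runs C7, C8, C6 away from O9. O9-C7 breaks and C10-C6 forms. C2-O9 rises to a double bond, and so a carbonyl group stands at C2 in the product. C10 ends with four carbon neighbours.

B: And the ring at the saddle point?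

A: Six of the eight labelled atoms make it up: C10, C2, O9, C7, C8 and C6. C1 and C11 lie outside that ring, and the bond between them, which goes from aromatic to double, lies outside it too.

B: How did the forecaster get to a barrier from that?

A: The forecaster reasoned that the product, with the cyano group on C10, could not return to a benzene ring by a shift of hydrogen. It expected the step to cost energy for that reason, and it expected this cost to push the barrier up. The forecaster thought that the boat shape would add a further penalty over a chair. It also expected the substituent on the attacked carbon to add to the cost, with some electronic help from the cyano group that should partly offset it.

B: And the geometry?

A: The forecaster pictured a cyclic saddle point with both changing bonds long. It expected the carbon-oxygen bond to be stretched, and it expected the new carbon-carbon bond to be the longer of the two. The forecaster judged that breaking and making would be about equally advanced. The forecaster concluded that the saddle point would be central.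

B: Then geometry before energy. How long is the new bond in the optimised saddle point?

A: The optimised structure has C10-C6 at 2.28 Å at the transition state, on its way to C10-C6 at 1.59 Å at the product end of the path. On this distance, the blind forecast of 2.25 Å for C10-C6 at the transition state came out 0.03 Å too short, which counts as a hit.

B: And the ether bond?

A: It starts as O9-C7 at 1.44 Å at the reactant end of the path, and the saddle point shows O9-C7 at 2.39 Å at the transition state. The forecast of 1.98 Å for O9-C7 came out 0.41 Å too short. The guess that the new carbon-carbon bond would be the longer of the two does not hold.

B: Lengths of different kinds of bond are awkward to set side by side. Are there bond orders?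

A: Yes, with one convention to state: the charges are IAO charges and the bond orders are of Wiberg's kind, in the IAO basis, at B3LYP-D3(BJ)/def2-SVP. The saddle point has O9-C7 with a bond order of 0.16 at the transition state and C10-C6 with a bond order of 0.34.

B: How far is that along each bond's own change?

A: In the calculation O9-C7 has covered 83% of the way to its product bond order, while C10-C6 has covered 38% of the way to its product bond order. Breaking is thus further along than making, against the forecast that they would be about equally advanced. Over both, on average the two forming and breaking bonds stand at 61% of their change in bond order.

B: Does that split the path into parts?

A: Along the path the bonds change in one stage. Within it, along the path O9-C7 changes before C10-C6.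

B: What of the bonds that only change their order?

A: Next to the oxygen the calculation finds C2-O9 with a bond order of 1.56 at the transition state and C10-C2 with a bond order of 1.08. In the allyl chain there are C7-C8 with a bond order of 1.61 and C8-C6 with a bond order of 1.37.

B: Where, then, does the saddle point sit along the way?

A: Regarding its position, the blind forecast that the transition state would be central does not hold: the transition state is late.

B: Now the energies. Under which convention?

A: For everything in kcal/mol, what follows is electronic energy at ωB97M-V/def2-TZVP on geometries from B3LYP-D3(BJ)/def2-SVP in the gas phase wherever nothing else is named, with each barrier counted from the reactant at its lowest located minimum. The path computed for this step runs through the boat saddle point, though the chair is lower in energy. The two sides are separated by a reaction energy in electronic energy between the separate, relaxed molecules of the two sides at ωB97M-V/def2-TZVP//B3LYP-D3(BJ)/def2-SVP in the gas phase that comes to 15.5 kcal/mol.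

B: Does a surrounding medium change the climb?

A: For the polar medium, going from the gas phase to a conductor-like polarizable continuum model of acetonitrile at B3LYP-D3(BJ)/def2-SVP, in electronic energy, lowers the barrier, counted from the reactant at its lowest located minimum, by 1.7 kcal/mol. For the other, going from the gas phase to the SMD (solvation model based on density) continuum model of toluene at B3LYP-D3(BJ)/def2-SVP, in electronic energy, moves the barrier, counted from the reactant at its lowest located minimum, by 0.4 kcal/mol, which counts as about the same.

B: And the climb itself, across the functionals?

A: Keeping the structures of the saddle point and of the minima on both sides as B3LYP-D3(BJ)/def2-SVP gave them, the barrier in electronic energy above the reactant at its lowest located minimum in the gas phase is 38.8 kcal/mol at B3LYP-D3(BJ)/def2-SVP, 37.0 kcal/mol at B3LYP-D3(BJ)/6-31G(d), 43.0 kcal/mol at PBE0-D3(BJ)/def2-SVP, 44.9 kcal/mol at ωB97X-D/def2-TZVP and 45.0 kcal/mol at ωB97M-V/def2-TZVP.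

B: How does that compare with the figure given blind?

A: The blind forecast of 39.0 kcal/mol for the barrier in electronic energy above the reactant at its lowest located minimum at ωB97M-V/def2-TZVP//B3LYP-D3(BJ)/def2-SVP in the gas phase came out 6.0 kcal/mol too low.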